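The forecaster had the drawn structures, the bonds that change, the boat shape asked for, and the method; it had no energy, no distance and no bond order from the calculation. The starting material is `[CH2:6]=[CH:1][CH2:7][S:2][C:9](=[CH2:5])CC`, an allyl group and a vinyl group joined through sulfur, with an ethyl group on C9. The product is `C=CCCC(=S)CC`. With labels the step is `CC[C:9]([S:2][CH2:7][CH:1]=[CH2:6])=[CH2:5]>>CC[C:9](=[S:2])[CH2:5][CH2:6][CH:1]=[CH2:7]`. Reading the drawings, S2-C7 breaks and C5-C6 forms. C9-S2 rises to a double bond, and so does C7-C1. C5-C9 drops to a single bond, and so does C1-C6. The six reacting atoms C5, C9, S2, C7, C1 and C6 close a ring at the transition state, and the shape is the boat.

The forecaster reasoned that six atoms pass their electrons round a ring with no stop on the way, so that there should be a single barrier to estimate. It expected the boat arrangement to cost extra energy over the alternative shape, and it reasoned that this cost should be counted into the estimate. The forecaster thought the sulfur-carbon bond to be long and weak next to an oxygen analogue, so that the rearrangement should be easier than the oxygen version. It expected the ethyl group on C9 to help the growing thiocarbonyl slightly, and it expected nothing else in the molecule to shift the barrier.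

On geometry, the forecaster argued that the long bonds of sulfur should leave both reacting distances long at the top of the barrier. The breaking bond was expected to be stretched beyond its normal length, and the new carbon-carbon contact was expected to be still open. On position, the forecaster judged the step to be roughly thermoneutral, since it pictured one pi bond and one sigma bond being traded for another pair. It therefore expected a transition state balanced between the two ends.

Now to the computed structure, starting with the bond that is given up. The optimised starting material has S2-C7 at 1.83 Å at the reactant end of the path, and at the top of the path the calculation finds S2-C7 at 2.44 Å at the transition state. For this sulfur-carbon distance, the forecast of 2.45 Å for S2-C7 was 0.01 Å too long, which counts as a hit. The other end of the ring is the new carbon-carbon bond, which shows up as C5-C6 at 2.21 Å, against C5-C6 at 1.53 Å at the product end of the path. The blind forecast of 2.35 Å for C5-C6 at the transition state was 0.14 Å too long, which counts as a hit.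

Distances tell only part of how far a bond has come, and bond orders tell the rest. A word on definitions: by bond order is meant the Wiberg bond order in the IAO basis, by charge the IAO charge, at B3LYP-D3(BJ)/def2-SVP. By this count, S2-C7 has covered 59% of the way to its product bond order at the transition state, and C5-C6 has covered 39% of the way to its product bond order. The computed path adds that along the path the bonds change in one stage. Over the pair, on average the two forming and breaking bonds stand at 49% of their change in bond order at the transition state. As to where the saddle point lies between the two ends, the blind forecast that the transition state would be central holds: this is a central transition state.

That leaves the energies, and a convention comes with them: unless something else is named, an energy here is an electronic energy at B3LYP-D3(BJ)/def2-TZVP on geometries from B3LYP-D3(BJ)/def2-SVP in the gas phase, and a barrier is counted from the minimum at the reactant end of the path. Between the two ends the calculation gives a reaction energy of -3.0 kcal/mol in electronic energy between the minima at the two ends of the path at B3LYP-D3(BJ)/def2-TZVP//B3LYP-D3(BJ)/def2-SVP in the gas phase. The climb to the boat transition state comes out as a barrier in electronic energy above the minimum at the reactant end of the path at B3LYP-D3(BJ)/def2-TZVP//B3LYP-D3(BJ)/def2-SVP in the gas phase that comes to 24.6 kcal/mol. On that height, the blind forecast of 27.0 kcal/mol for the barrier in electronic energy above the minimum at the reactant end of the path at B3LYP-D3(BJ)/def2-TZVP//B3LYP-D3(BJ)/def2-SVP in the gas phase was 2.4 kcal/mol too high.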